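I start from the drawing: `CCC(=O)C[N:8](C)C.[CH3:1][F:2]>>CCC(=O)C[N+:8](C)(C)[CH3:1].[F-:2]`. N8 carries two methyl groups and a methylene. That methylene is joined to a ketone carbonyl, and an ethyl group sits on the other side of the carbonyl. N8 has no hydrogen on it. C1 is a methyl carbon, with three hydrogens and F2 on it. Both partners are neutral as drawn. On the right I see a cation with a positive N8 and a free fluoride anion. So charge appears. I commit to the bonds: N8-C1 forms and C1-F2 breaks.

As drawn, from left to right, this step is a Menshutkin reaction (an amine with an alkyl halide).

What would one expect from these structures alone? The forecaster judged N8 a good nucleophile despite the carbonyl one carbon away. The forecaster judged fluoride a poor leaving group. The forecaster reasoned that nitrogen would bind readily and that fluoride would leave reluctantly. So N8-C1 should change before C1-F2. The forecaster argued that the ion pair on the product side would be high in energy, so the transition state should be late. The forecaster expected the path to run in one stage over one saddle. The forecaster reasoned that a strong carbon-fluorine bond would have to break and that charge would have to be created, so the barrier should stand above those of chloride or bromide displacement.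

Now I walk the path from the reactant end. I need the conventions for that. Barriers are counted from the complex of the two partners; unless something else is named they are given in electronic energy, in a conductor-like polarizable continuum model of acetonitrile, at B3LYP-D3(BJ)/ma-def2-SVP (with p functions on hydrogen); the geometries were optimised in that medium too. The charges are IAO charges and the bond orders are of Wiberg's kind, in the IAO basis.

At C1, the two bonds to watch are N8-C1 and C1-F2. At 2% of the stretch of the path in which the bonds change the electronic energy at B3LYP-D3(BJ)/ma-def2-SVP (with p functions on hydrogen) in a conductor-like polarizable continuum model of acetonitrile is 4.9 kcal/mol above the complex of the two partners, with N8-C1 at 2.45 Å (bond order 0.07), C1-F2 at 1.44 Å (0.80).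

Where does the transition state lie? The transition state lies at 45% of the stretch of the path in which the bonds change. The blind forecast that the transition state would be late does not hold: judged by how far the bond changes have come at the transition state, 48% on average (under 40% early, over 60% late), the transition state is central; the per cent of the stretch says where it lies on the way, which is another measure.

How high is the climb? The calculation finds a barrier in electronic energy above the complex of the two partners at ωB97M-V/def2-TZVP//B3LYP-D3(BJ)/ma-def2-SVP (with p functions on hydrogen) in a conductor-like polarizable continuum model of acetonitrile that comes to 22.6 kcal/mol. The path itself carries a barrier in electronic energy above the complex of the two partners at B3LYP-D3(BJ)/ma-def2-SVP (with p functions on hydrogen) in a conductor-like polarizable continuum model of acetonitrile that comes to 17.5 kcal/mol. The blind forecast of 37.0 kcal/mol for the barrier in electronic energy above the complex of the two partners at B3LYP-D3(BJ)/ma-def2-SVP (with p functions on hydrogen) in a conductor-like polarizable continuum model of acetonitrile was 19.5 kcal/mol too high.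

I take N8-C1 and C1-F2 each on its own. N8-C1 is half changed at 50% of the stretch of the path in which the bonds change. C1-F2 is half changed at 44% of that stretch. As to the sequence, the blind forecast that N8-C1 would change before C1-F2 along the path has the numbers leaning against it: they put C1-F2 ahead, though not by enough on every measure for a firm call.

Back to C1 and its bonds N8-C1 and C1-F2. At 78% of the stretch of the path in which the bonds change the electronic energy at B3LYP-D3(BJ)/ma-def2-SVP (with p functions on hydrogen) in a conductor-like polarizable continuum model of acetonitrile is 7.2 kcal/mol above the complex of the two partners, with N8-C1 at 1.72 Å (bond order 0.76), C1-F2 at 2.15 Å (0.12).

The point at 78% of that stretch is not the path's end: its energy stands 13.7 kcal/mol above the minimum at the product end of the path. The calculation gives a reaction energy in electronic energy between the minima at the two ends of the path at B3LYP-D3(BJ)/ma-def2-SVP (with p functions on hydrogen) in a conductor-like polarizable continuum model of acetonitrile that comes to -6.5 kcal/mol. At this level the product ion pair lies below the complex of the two partners, lower than the forecaster expected. The blind forecast that the path would run in one stage holds: the path has a single stage.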